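Student: When an ethyl group changes places inside one molecule, how do I work out what the saddle point looks like and how high it stands?

Here is the problem. The reaction is `C/[CH:6]=[C:3](/O)[N:1](N)[CH2:5]C>>C[CH:6](/[C:3](O)=[N:1]/N)[CH2:5]C`. On the convention: energies are given in electronic energy at B3LYP-D3/TZVP in the gas phase, unless something else is named, and a barrier is counted from the reactant as the data set optimised it on its own. The RGD1 data set gives the energies, at B3LYP-D3/TZVP; ours, on the set's geometries, are the bond orders and charges, at B3LYP-D3(BJ)/def2-SVP; the set assigned the saddle point to this reaction with a trained classifier, and it reports no path followed from it at a DFT level. Wanted are the barrier, and which of the two bonds to the shifting carbon is further along at the transition state.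

Begin with the drawn structures. In the reactant, N1 carries an amino group and an ethyl group whose methylene carbon is C5. N1 is also bonded to C3, which bears the hydroxyl group and is double-bonded to C6, and C6 holds a methyl group. In the product, C5 is bonded to C6 and N1 has only the amino group and C3 as neighbours. So C5-N1 breaks and C5-C6 forms. Between the same two drawings, C3-C6 drops to a single bond and N1-C3 rises to a double bond. The four reacting atoms, C5, N1, C3 and C6, make a ring of four at the saddle point.

How close does C5 stand to each of its two partners there? The calculation gives C5-C6 at 2.55 Å and C5-N1 at 2.18 Å at the transition state.

How much bonding do those distances carry? On the terms used: charges are IAO charges and bond orders are Wiberg bond orders in the IAO basis, at B3LYP-D3(BJ)/def2-SVP on the data set's geometries. The calculation finds C5-N1 with a bond order of 0.39 at the transition state and C5-C6 with a bond order of 0.37. Within the three-atom unit it finds N1-C3 with a bond order of 1.47 and C3-C6 with a bond order of 1.28.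

Which of the two bonds to C5 has made the greater share of its change? On how far each has come: C5-N1 has made 61% of its change in bond order, and C5-C6 has made 37% of its change in bond order. As a plain comparison, at the transition state, C5-N1 is further along than C5-C6.

Where does the saddle point lie between the two sides? By the calculation, the two forming and breaking bonds have made 49% of their change in bond order on average at the transition state, and this is a central transition state.

How high is the climb? The calculation gives a 68.4 kcal/mol barrier in electronic energy at B3LYP-D3/TZVP in the gas phase (above the reactant as the data set optimised it on its own).

What does the exchange of bonds return? The calculation gives a reaction energy of -20.1 kcal/mol in electronic energy at B3LYP-D3/TZVP in the gas phase (between the molecules of the two sides, each as the data set optimised it on its own).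

And the way back? For that direction the calculation gives a reverse barrier in electronic energy at B3LYP-D3/TZVP in the gas phase (above the product as the data set optimised it on its own) that comes to 88.6 kcal/mol.

Answer: a barrier of 68.4 kcal/mol in electronic energy at B3LYP-D3/TZVP in the gas phase (above the reactant as the data set optimised it on its own); C5-N1 further along than C5-C6 at the transition state.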